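The structures as drawn put a cyclopropyl group at one end of a two-carbon chain and, through an oxygen, a thiocarbonyl carbon at the other: `CS[C:6](=[S:4])[O:8][CH2:3][CH2:1]C1CC1>>CS[C:6]([SH:4])=[O:8].C1CC1[CH:1]=[CH2:3]`. The step drawn here, read from left to right, is a Chugaev elimination. The reactant `CS[C:6](=[S:4])[O:8][CH2:3][CH2:1]C1CC1` is a single molecule. Its chain runs from C3, a methylene carbon joined to O8, to C1, a second methylene carbon that bears the cyclopropyl group and two hydrogens, one of them H1. O8 links C3 to C6. C6 carries three groups: O8, a methylsulfanyl group, and S4 through a double bond. The three-membered ring stands on C1, and none of its bonds changes in this step; the same goes for the methylsulfanyl group on C6.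

The reacting atoms are H1, C1, C3, O8, C6 and S4, and at the saddle point they form a ring of six atoms. S4 is the atom that takes up the hydrogen: the H1-S4 bond forms and the H1-C1 bond breaks. The C3-O8 bond breaks as well, and the one molecule becomes two. Three bonds change their order as drawn: C1-C3 rises to a double bond, O8-C6 rises to a double bond, and C6-S4 drops to a single bond.

Of the two products, `[CH2:3]=[CH:1]C1CC1` has a new carbon-carbon double bond between C1, which bears the cyclopropyl group and one hydrogen, and C3, now a methylene end. In `CS[C:6](=[O:8])[SH:4]`, C6 bears a carbonyl oxygen, O8, and a thiol sulfur, S4, that holds H1.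

Counted from the reactant at its lowest located minimum: electronic energies, gas phase, geometries from B3LYP-D3(BJ)/def2-SVP throughout. Between B3LYP-D3(BJ)/def2-SVP and B3LYP-D3(BJ)/def2-TZVP this step's barrier moves by -1.6 kcal/mol: from 39.7 kcal/mol to 38.1 kcal/mol. The class's own record, 105 steps computed alike: a median move of -1.6 kcal/mol, eight of ten from -2.3 kcal/mol to -1.0 kcal/mol: this step lies inside that span. For a next step of this class computed alike: add the class's median to the barrier at B3LYP-D3(BJ)/def2-SVP and allow for 0.7 kcal/mol: in eight of ten or more of these steps the sum lay that near the barrier at B3LYP-D3(BJ)/def2-TZVP. For this step too the sum came within the allowance: 38.1 kcal/mol, 0.0 kcal/mol from its barrier at B3LYP-D3(BJ)/def2-TZVP; with nothing added the two barriers lie 1.6 kcal/mol apart; this step is itself among the 105 steps counted.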